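Exam question: for the step `c1(-c2c[n:2]cc(Cl)c2N2CCC3(C(=O)NCC3)CC2)c(C=O)scc1.C[CH2:8][Br:4]>>C1C2(CCN(c3c(-c4ccsc4C=O)c[n+:2]([CH2:8]C)cc3Cl)C1)CCNC2=O.[Br-:4]`, how high does the barrier lie, and how long are N2-C8 and C8-Br4 at the transition state?

Seeing the two structures, the forecaster thought that the lone pair of N2 would attack C8 from the back and expel bromide. The forecaster reasoned that two neutral partners would become a pair of separated charges. It thought that this separation would weigh on the barrier, with nothing around the pair to stabilize it. The forecaster expected the amino nitrogen para to N2 to push electron density into the ring. The forecaster reasoned that the flanking chlorine and thienyl groups would twist the amino group and weaken this donation. The chlorine and the formyl-bearing thiophene should also withdraw some density. Even so, N2 should be at least as nucleophilic as the nitrogen of plain pyridine. The forecaster judged that the two hydrogens beside N2 would impose little penalty. The lactam and formyl dipoles of the large framework should help to absorb the separating charge. The methyl group on C8 should add a cost of its own. Bromide should be a good leaving group, but it should need significant stretching before it departs. The forecaster judged that these effects would fix its figure for the barrier. The forecaster pictured a late transition state. C8-Br4 should be stretched well beyond its normal length. N2-C8 should be well developed, while it should stay longer than the final bond.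

The change drawn is a displacement of halide from an alkyl halide by a pyridine-type nitrogen.

Both geometries and energies rest on OrbMol v2, which is a neural network potential.

Counting starts at the complex of the two partners, with gas-phase electronic energy, if nothing else is said.

For this step the calculation shows a barrier that comes to 35.7 kcal/mol. The blind forecast of 25.0 kcal/mol for the barrier lies 10.7 kcal/mol under the calculated value. One starting conformer underlies the barrier.

The charges and the Wiberg bond orders come from GFN2-xTB. The two changing bonds show an N2-C8 bond order of 0.37 at the saddle and a C8-Br4 bond order of 0.48. The substrate has given up charge at the saddle point, and the bromoethane has taken up charge at the saddle point.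

Now the lengths. For the carbon-bromine bond the optimised structures have C8-Br4 of length 1.96 Å at the start of the path and C8-Br4 at 2.55 Å in the transition structure. The guess of 2.50 Å for C8-Br4 is 0.05 Å shorter than the calculated value. For the nitrogen-carbon bond they have an N2-C8 separation of 1.48 Å at the product end of the path and N2-C8 at 1.96 Å at the saddle point. The forecast of 2.05 Å for N2-C8 is 0.09 Å longer than the calculated value. The potential approximates ωB97M-V/def2-TZVPD.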